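The step is `COC(=O)[C:5]#[N+:2][N-:6]C.CC(=O)[N:3]=[C:7]=O>>COC(=O)[c:5]1[n:2][n:6](C)[c:7](=O)[n:3]1C(C)=O`. On the left, C5 carries a methyl ester group and is joined by a triple bond to N2, which bears the positive charge. N2 is bonded to N6, which bears the negative charge and a methyl group. In the partner, N3 carries an acetyl group and is joined by a double bond to C7, and C7 has a double bond to oxygen.

Which atoms meet? On the right, C5 is bonded to N3 and N6 is bonded to C7, so a five-membered ring closes. The ester group stays on C5, the methyl group on N6 and the acetyl group on N3, and C7 keeps its oxygen as a carbonyl group. Two bonds form, C5-N3 and N6-C7, while C5-N2 drops to a double bond and N3-C7 drops to a single bond.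

The step drawn here, read from left to right, is a 1,3-dipolar cycloaddition of a nitrile imine to an isocyanate.

Where does the geometry of the saddle point come from? The saddle point and the minima on both sides were optimised at B3LYP-D3(BJ)/def2-SVP, and at that saddle point the reacting atoms form a ring of five atoms. Every other level in this text is a single point on those geometries.

How high is the barrier at the geometry's own level? The setting, unless another is named: electronic energy, B3LYP-D3(BJ)/def2-SVP, the gas phase, with a barrier measured from the separated molecules. The geometry's own level gives a barrier that comes to 7.2 kcal/mol in electronic energy above the separated molecules at B3LYP-D3(BJ)/def2-SVP in the gas phase.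

What do the other levels give for this same saddle point? The single points start with a barrier that comes to 13.9 kcal/mol in electronic energy above the separated molecules at B3LYP/6-31G(d)//B3LYP-D3(BJ)/def2-SVP in the gas phase. Next comes a barrier that comes to 5.9 kcal/mol in electronic energy above the separated molecules at PBE0-D3(BJ)/def2-SVP//B3LYP-D3(BJ)/def2-SVP in the gas phase. Two further levels differ from each other in basis set alone. One of them yields a barrier that comes to 10.7 kcal/mol in electronic energy above the separated molecules at M06-2X/6-311+G(d,p)//B3LYP-D3(BJ)/def2-SVP in the gas phase. The other yields a barrier that comes to 13.1 kcal/mol in electronic energy above the separated molecules at M06-2X/def2-TZVP//B3LYP-D3(BJ)/def2-SVP in the gas phase. The last level yields a barrier that comes to 8.6 kcal/mol in electronic energy above the separated molecules at ωB97X-D/def2-SVP//B3LYP-D3(BJ)/def2-SVP in the gas phase.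

How much energy separates the two sides of the step, once the ring of the product `COC(=O)c1nn(C)c(=O)n1C(C)=O` is closed? The geometry's own level assigns the step a -75.7 kcal/mol reaction energy in electronic energy between the separate, relaxed molecules of the two sides at B3LYP-D3(BJ)/def2-SVP in the gas phase. The same order of levels then brings a -66.1 kcal/mol reaction energy in electronic energy between the separate, relaxed molecules of the two sides at B3LYP/6-31G(d)//B3LYP-D3(BJ)/def2-SVP in the gas phase. Next stands a -84.9 kcal/mol reaction energy in electronic energy between the separate, relaxed molecules of the two sides at PBE0-D3(BJ)/def2-SVP//B3LYP-D3(BJ)/def2-SVP in the gas phase. The pair that differs in basis set gives a -78.3 kcal/mol reaction energy in electronic energy between the separate, relaxed molecules of the two sides at M06-2X/6-311+G(d,p)//B3LYP-D3(BJ)/def2-SVP in the gas phase and a -75.9 kcal/mol reaction energy in electronic energy between the separate, relaxed molecules of the two sides at M06-2X/def2-TZVP//B3LYP-D3(BJ)/def2-SVP in the gas phase. The last level gives a -84.5 kcal/mol reaction energy in electronic energy between the separate, relaxed molecules of the two sides at ωB97X-D/def2-SVP//B3LYP-D3(BJ)/def2-SVP in the gas phase.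

One question remains: how far does each barrier lie from the figure at the geometry's own level? Taking the levels in the same order, with B3LYP-D3(BJ)/def2-SVP as the reference, B3LYP/6-31G(d)//B3LYP-D3(BJ)/def2-SVP gives a barrier, counted from the separated molecules, that is 6.7 kcal/mol higher, in electronic energy in the gas phase. For the next level, with B3LYP-D3(BJ)/def2-SVP as the reference, PBE0-D3(BJ)/def2-SVP//B3LYP-D3(BJ)/def2-SVP gives a barrier, counted from the separated molecules, that is 1.3 kcal/mol lower, in electronic energy in the gas phase. In the pair that differs in basis set, with B3LYP-D3(BJ)/def2-SVP as the reference, M06-2X/6-311+G(d,p)//B3LYP-D3(BJ)/def2-SVP gives a barrier, counted from the separated molecules, that is 3.5 kcal/mol higher, in electronic energy in the gas phase. For its second member, with B3LYP-D3(BJ)/def2-SVP as the reference, M06-2X/def2-TZVP//B3LYP-D3(BJ)/def2-SVP gives a barrier, counted from the separated molecules, that is 5.9 kcal/mol higher, in electronic energy in the gas phase. Finally, with B3LYP-D3(BJ)/def2-SVP as the reference, ωB97X-D/def2-SVP//B3LYP-D3(BJ)/def2-SVP gives a barrier, counted from the separated molecules, that is 1.4 kcal/mol higher, in electronic energy in the gas phase.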